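The step as drawn is `C1CO[B:6]([CH2:2][C:3]#[CH:1])O1.CC(C)[CH:5]=[O:8]>>CC(C)[C@@H:5]([CH:1]=[C:3]=[CH2:2])[O:8][B:6]1OCCO1`. B6 sits in a five-membered ring with two oxygen atoms and carries the methylene carbon C2. C2 is joined to C3, and C3 is triple-bonded to the terminal carbon C1. C5 is the carbonyl carbon, double-bonded to O8, and it bears a hydrogen and an isopropyl group. Partner A is `[CH:1]#[C:3][CH2:2][B:6]1OCCO1`, which bears C1, C2, C3 and B6, and partner B is `CC(C)[CH:5]=[O:8]`, which bears C5 and O8. As drawn, from left to right, this step is a propargylboration of an aldehyde, in which the far end of the triple bond takes the carbonyl carbon over a ring of six. C1-C5 and B6-O8 are the two new bonds, and C2-B6 breaks. O8-C5 drops to a single bond, C3-C2 rises to a double bond, and the drawn product has C1, C3 and C2 joined by two adjacent double bonds.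

Several questions arise from these structures. Do the bonds change in separate stages or in a single passage? Which new bond has come further at the saddle point? Which pair of frontier orbitals lies closer in energy? What does each partner pay to reach the geometry of the saddle point?

The path has a single stage. The ring at the transition state contains six atoms: C1, C3, C2, B6, O8 and C5. The bond to be broken starts out as C2-B6 at 1.58 Å at the reactant end of the path, and the saddle point shows lengths of 2.24 Å for C1-C5 and 1.53 Å for B6-O8 and 1.75 Å for C2-B6 at the transition state. By bond order is meant the Wiberg bond order in the IAO basis, by charge the IAO charge, at B3LYP-D3(BJ)/def2-SVP. Among the new bonds, the bond order of B6-O8 at the transition state, 0.72, is larger than that of C1-C5, 0.28, and at the transition state, B6-O8 is further along than C1-C5. How far has each bond travelled? C1-C5 has covered 29% of the way to its product bond order at the transition state, C2-B6 has covered 29% of the way to its product bond order, and B6-O8 has covered 63% of the way to its product bond order. For the two bonds at boron, along the path B6-O8 changes before C2-B6. The three forming and breaking bonds have made 40% of their change in bond order on average at the transition state, and this is a central transition state.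

How high is the step, and where does it end? Energies are given in electronic energy at ωB97M-V/def2-TZVP//B3LYP-D3(BJ)/def2-SVP in the gas phase and a barrier is counted from the complex of the two partners, unless something else is named. The calculation gives a barrier that comes to 14.4 kcal/mol above the complex of the two partners, in electronic energy at ωB97M-V/def2-TZVP//B3LYP-D3(BJ)/def2-SVP in the gas phase. The path ends at a reaction energy that comes to -33.0 kcal/mol between the minima at the two ends of the path, in electronic energy at ωB97M-V/def2-TZVP//B3LYP-D3(BJ)/def2-SVP in the gas phase.

Turning to the orbitals, the gap from the HOMO of partner A to the LUMO of partner B at B3LYP-D3(BJ)/def2-SVP, 6.2 eV, is smaller than the gap from the HOMO of partner B to the LUMO of partner A at B3LYP-D3(BJ)/def2-SVP, 8.0 eV. Turning to the cost of reaching the saddle-point geometry, the electronic distortion energy of partner B at B3LYP-D3(BJ)/def2-SVP in the gas phase, 11.7 kcal/mol, is smaller than that of partner A, 41.2 kcal/mol. The 41.2 kcal/mol of electronic energy to distort partner A, the 11.7 kcal/mol of electronic energy to distort partner B and the electronic interaction energy of -50.6 kcal/mol between them add up to the barrier of 2.3 kcal/mol in electronic energy above the separated molecules at B3LYP-D3(BJ)/def2-SVP in the gas phase.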